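`CC(=O)[C:6]#[N+:5][O-:3].CO[C:2]#[CH:4]>>CO[c:2]1[o:3][n:5][c:6](C(C)=O)[cH:4]1` shows two open-chain partners and one ring product. The partner `CC(=O)[C:6]#[N+:5][O-:3]` is a nitrile oxide that carries an acetyl group on its carbon; the partner `CO[C:2]#[CH:4]` is an alkyne with a methoxy group at one end and a hydrogen at the other. In the product `CO[c:2]1[o:3][n:5][c:6](C(C)=O)[cH:4]1`, a ring of five atoms, two new bonds appear: C6-C4 forms and O3-C2 forms. In the calculation, where the path begins, the two partners lie side by side in one complex.

The Wiberg bond orders (IAO basis, at B3LYP-D3(BJ)/def2-SVP) of the bonds that change, each at the reactant end of the path, at the transition state and at the product end: C6-C4 0.00, 0.29, 1.25; O3-C2 0.00, 0.08, 1.11; N5-O3 1.50, 1.44, 1.05; C6-N5 2.27, 2.04, 1.57; C4-C2 2.75, 2.47, 1.49.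

C6-C4 joins the carbon next to the acetyl group to the alkyne carbon that bears hydrogen, while O3-C2 joins the terminal oxygen of the nitrile oxide to the alkyne carbon that bears the methoxy group. According to the computed bond orders, of the bonds that form or break, C6-C4, which forms, has come furthest at the transition state, 23% of its change in bond order, and O3-C2, which forms, least, 7%. Over the bonds that form or break (C6-C4 and O3-C2), and not over those that only change their order, the synchronicity at the transition state comes to 0.46; at 1 all of them would have gone through the same share of their change in bond order.

The IAO charges on the labelled atoms, at B3LYP-D3(BJ)/def2-SVP, in e, again at the reactant end of the path, the transition state and the product end: C6 -0.07, -0.02, 0.06; N5 0.34, 0.22, -0.15; O3 -0.32, -0.35, -0.19; C4 -0.34, -0.31, -0.28; C2 0.15, 0.20, 0.39.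

N5 is the nitrogen drawn with a formal positive charge, placed between the carbon C6 and the oxygen O3 of the nitrile oxide, and it becomes the ring nitrogen of the product. In the computed charges, among the labelled atoms N5 has become more negative by 0.12 e on the way to the transition state, more than any other. The larger part of the shift in charge on the labelled atoms takes place after the transition state. The Wiberg orders of an atom's own changing bonds, summed at the reactant end of the path, then at the transition state, then at the product end: N5 (N5-O3 and C6-N5): 3.77, 3.48, 2.62, with a value at the transition state that is neither its lowest nor its highest by as much as 0.10.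

For the closure of the ring through C6-C4 and O3-C2 the calculation gives a barrier of 8.6 kcal/mol in electronic energy above the separated molecules at ωB97M-V/def2-TZVP//B3LYP-D3(BJ)/def2-SVP in the gas phase.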